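Which bonds change in the step `C[C:7](=O)[CH:1](C)[NH:2][NH:5]C>>C/[N:5]=[NH+:2]\[CH-:1]C.C[CH:7]=O`, and how high is its barrier?

At the saddle point the reacting atoms C1, N2, N5, H5 and C7 form a ring of five atoms. Sorted by what happens to the bonds, this step stands with steps that start from one molecule, from a public data set, recomputed at one level, in which likewise a carbon-hydrogen bond forms, a carbon-carbon bond breaks, a hydrogen-nitrogen bond breaks and a nitrogen-nitrogen single bond becomes a double bond. Membership goes by the changing bonds and by which of them share an atom, not by what else the molecule bears; the largest member has 10 non-hydrogen atoms.

The reactant is an open-chain ketone, and the carbon next to its carbonyl group bears a chain of two nitrogens. C7 is the carbonyl carbon and bears the oxygen and a methyl group. C1, its neighbour, bears a methyl group, a hydrogen and N2. N2 bears a hydrogen and is joined to N5, and N5 bears a methyl group and H5. The molecule comes apart at C1-C7, which breaks. In the same step N5-H5 breaks and C7-H5 forms. Two molecules result. One is acetaldehyde, `C[CH:7]=O`, in which the former H5 stands on C7 in the place that C1 held. The other is `C[CH-:1]/[NH+:2]=[N:5]\C`, a chain of C1, N2 and N5. In it N2-N5 rises to a double bond, N2 carries a formal positive charge and C1 carries a formal negative charge.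

In this class one molecule passes through the saddle point; level, geometries and harmonic frequencies: B3LYP-D3(BJ)/def2-SVP, gas phase; both barriers count from the minimum at the reactant end of the path. To the electronic barrier is added the change in zero-point energy, the energy that a molecule's vibrations keep even at absolute zero. This step's barrier is 59.7 kcal/mol in electronic energy and 55.5 kcal/mol with zero-point energy: a correction of -4.2 kcal/mol. In the 51 steps counted for this class the median correction is -5.3 kcal/mol, four in five from -6.0 kcal/mol to -4.7 kcal/mol; this step's correction lies over that range. An estimate for a further step of the class: its electronic barrier with 5.3 kcal/mol taken off, give or take 0.7 kcal/mol; at least four counted steps in five bear that out. What the median correction gives here, 54.4 kcal/mol, misses the computed 55.5 kcal/mol by 1.1 kcal/mol: outside the margin. B3LYP-D3(BJ)/def2-SVP puts this step's electronic barrier too low: on the same geometries ωB97M-V/def2-TZVP gives 68.0 kcal/mol.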